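The bonds to be made and broken stand in `C[C:3](C)([NH2:8])[CH2:1][O:6]O>>C[C:3](C)([O:6]O)[CH2:1][NH2:8]`: C1-N8 and C3-O6 form, and C1-O6 and C3-N8 break. The bonds that change in this step: a carbon-nitrogen bond forms, a carbon-oxygen bond forms, a carbon-nitrogen bond breaks and a carbon-oxygen bond breaks; the members of its class, steps that start from one molecule, drawn from two public data sets and recomputed here, share this pattern. The sorting looks at the changing bonds and at which of them share an atom, at nothing beyond in the molecule; the members hold up to 10 non-hydrogen atoms.

The reactant is an open-chain hydroperoxide that also carries a primary amine, with seven non-hydrogen atoms and no formal charge. C3 has no hydrogen of its own: it bears two methyl groups, the amino group through N8, and the methylene carbon C1. N8 carries two hydrogens, and C3 is its one carbon neighbour. C1 has two hydrogens and holds the hydroperoxy group through O6, and the terminal oxygen of that group carries a hydrogen. The amino group and the hydroperoxy group therefore start on neighbouring carbons. One molecule goes in and one comes out, with no second partner drawn on either side. At the saddle point the reacting atoms C1, C3, N8 and O6 form a ring of four atoms. In the product the two groups have traded carbons: the new C3-O6 bond gives a tertiary hydroperoxide at C3, and the new C1-N8 bond puts the amino group on the methylene carbon C1.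

Barriers from the minimum at the reactant end of the path, in electronic energy, in the gas phase, on geometries optimised at B3LYP-D3(BJ)/def2-SVP. From M06-2X/def2-TZVP to ωB97M-V/def2-TZVP this step's barrier goes from 76.5 kcal/mol to 75.4 kcal/mol: by -1.1 kcal/mol. Over 107 steps of the class, computed alike, that change has a median of -2.1 kcal/mol; its middle eight tenths run from -3.6 kcal/mol to -0.8 kcal/mol: this step lies inside that span. For a next step computed alike expect the barrier at ωB97M-V/def2-TZVP within 1.5 kcal/mol of its barrier at M06-2X/def2-TZVP plus the class's median: the sum lay that near in eight of ten or more of the steps counted. Left as it stands, this step's 76.5 kcal/mol at M06-2X/def2-TZVP lies 1.1 kcal/mol from its barrier at ωB97M-V/def2-TZVP; the class's median added gives a sum of 74.4 kcal/mol, 1.0 kcal/mol away: within the allowance. This step is one of the 107 steps counted.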